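`Cl[C:3](=[CH2:6])[CH:4]=[O:2].C1C[CH:5]=[CH:9]O1`

On seeing the two structures, the forecaster thought of a cycloaddition with inverted electronic demand. To the forecaster, the chlorine and the carbonyl group should leave the four-atom unit from O2 to C6 poor in electrons. It reasoned that the ring oxygen of the other molecule would push density onto C5. The forecaster concluded that C5 should be the nucleophilic carbon and that C6 should be the most electrophilic site of its counterpart. From this polarity it expected the carbon-carbon contact to be the tighter of the two at the saddle point, and it expected the carbon-oxygen contact to be considerably longer. The forecaster argued that a strong donor and a doubly activated counterpart should keep the barrier below that of an unsubstituted enone with a plain alkene. It thought that the forming bonds would still be long and that the four-atom unit would be only mildly distorted, so it guessed an early transition state.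

What can be read off the drawings comes next. The reaction is `Cl[C:3](=[CH2:6])[CH:4]=[O:2].C1C[CH:5]=[CH:9]O1>>Cl[C:3]1=[CH:4][O:2][C@@H:9]2OCC[C@@H:5]2[CH2:6]1`, and partner A is `[CH2:6]=[C:3](Cl)[CH:4]=[O:2]`, which bears O2, C3, C4 and C6, and partner B is `[CH:5]1=[CH:9]OCC1`, which bears C5 and C9. Two bonds form, C6-C5 and O2-C9, and they close a six-membered ring that shares an edge with the five-membered ring already drawn in partner B. In the drawn product C6-C3 drops to a single bond, C3-C4 rises to a double bond, C4-O2 drops to a single bond and C5-C9 drops to a single bond. The reacting atoms form a ring of six atoms at the transition state, and the arrangement is endo.

Geometry is the natural place to begin with the calculation. The optimised saddle point has a C6-C5 distance of 1.96 Å at the transition state. For this carbon-carbon contact, the forecast of 2.05 Å for C6-C5 was 0.09 Å too long, which counts as a hit. The second contact of the same structure shows an O2-C9 distance of 2.53 Å. The forecast of 2.60 Å for O2-C9 was 0.07 Å too long, which counts as a hit. At the other end of the path the ring is closed, with a C6-C5 distance of 1.53 Å at the product end of the path and an O2-C9 distance of 1.44 Å.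

Distances alone do not tell how much bonding has developed, and a further convention is needed: by bond order is meant the Wiberg bond order in the IAO basis, by charge the IAO charge, at B3LYP-D3(BJ)/def2-SVP. On that scale the bond order of O2-C9 at the transition state, 0.14, is smaller than that of C6-C5, 0.51. Expressed as progress, C6-C5 stands at 52% of its change in bond order at the transition state, while O2-C9 stands at 15% of its change in bond order. As for the sequence, along the path C6-C5 changes before O2-C9, and along the path the bonds change in one stage. The question of electron flow between the molecules is answered by the fragment charges: partner A has taken up 0.32 e of charge at the transition state. The frontier orbitals of the separate molecules give the corresponding comparison, in that the gap from the HOMO of partner A to the LUMO of partner B at B3LYP-D3(BJ)/def2-SVP, 8.4 eV, is larger than the gap from the HOMO of partner B to the LUMO of partner A at B3LYP-D3(BJ)/def2-SVP, 3.4 eV. The two forming bonds can also be averaged: on average the two forming bonds stand at 33% of their change in bond order at the transition state. Regarding the place of the saddle point on the path, the blind forecast that the transition state would be early holds: the transition state is early.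

The energies remain, and they need a convention of their own: unless something else is named, an energy here is an electronic energy at B3LYP-D3(BJ)/def2-TZVP on geometries from B3LYP-D3(BJ)/def2-SVP in the gas phase, and a barrier is counted from the separated molecules. The geometry-level barrier can be divided between the partners: the 15.6 kcal/mol of electronic energy to distort partner A, the 8.7 kcal/mol of electronic energy to distort partner B and the electronic interaction energy of -17.8 kcal/mol between them add up to the barrier of 6.5 kcal/mol in electronic energy above the separated molecules at B3LYP-D3(BJ)/def2-SVP in the gas phase. The closed ring is reached with a reaction energy in electronic energy between the separate, relaxed molecules of the two sides at B3LYP-D3(BJ)/def2-TZVP//B3LYP-D3(BJ)/def2-SVP in the gas phase that comes to -29.4 kcal/mol. The choice of functional and basis set matters for the height of the saddle point, for on the geometries optimised at B3LYP-D3(BJ)/def2-SVP, the saddle point's and those of the minima on both sides, the barrier in electronic energy above the separated molecules in the gas phase comes to 6.5 kcal/mol at B3LYP-D3(BJ)/def2-SVP, 10.4 kcal/mol at M06-2X/6-31G(d), 8.7 kcal/mol at PBE0-D3(BJ)/def2-TZVP, 12.7 kcal/mol at ωB97X-D/6-311+G(d,p) and 11.1 kcal/mol at B3LYP-D3(BJ)/def2-TZVP. Concerning that last value, the blind forecast of 16.0 kcal/mol for the barrier in electronic energy above the separated molecules at B3LYP-D3(BJ)/def2-TZVP//B3LYP-D3(BJ)/def2-SVP in the gas phase was 4.9 kcal/mol too high.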